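`COc1cc(OC)c2c(C)c([CH:8]=[O:3])oc2c1.[MnH:7]<-1<-2(<-[C-]#[O+])(<-[C-]#[O+])<-[NH:6](CC[P:1]1(C(C)C)C(C)C)CC[P:2]2(C(C)C)C(C)C`

Start with what stays the same on both sides of this step: the fused ring system keeps its methoxy and methyl groups, and Mn7 keeps P1, P2 and N6 as neighbours. Here is the step for you to read: `COc1cc(OC)c2c(C)c([CH:8]=[O:3])oc2c1.[MnH:7]<-1<-2(<-[C-]#[O+])(<-[C-]#[O+])<-[NH:6](CC[P:1]1(C(C)C)C(C)C)CC[P:2]2(C(C)C)C(C)C>>COc1cc(OC)c2c(C)c([CH2:8][O-:3])oc2c1.[Mn+:7]<-1<-2(<-[C-]#[O+])(<-[C-]#[O+])<-[P:1](CC[NH:6]1CC[P:2]2(C(C)C)C(C)C)(C(C)C)C(C)C`

In kind, the step is a hydride transfer from manganese to a carbonyl carbon, which gives an ion pair. What sits on the metal? In the starting complex Mn7 bears two carbon monoxide ligands and an amine pincer with two diisopropylphosphino arms, and H7 sits there too as the hydride. The two drawn molecules lie together as a single complex at the start. As drawn, C8-H7 forms, and Mn7-H7 breaks. The energies and geometries were computed with OrbMol v2, a neural network potential. All three points were computed with paired spins, as a singlet.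

The forecaster had the drawing, the kind of step, the method and a note on the starting form, but no number. The forecaster judged the hydride H7 strongly activated on a metal enriched by the phosphine arms and the amine, with the carbon monoxide ligands stabilising the cationic fragment left behind. It reasoned that H6 was well placed to reach O3 and hold the developing alkoxide by a strong hydrogen bond as charge built, and it expected this to matter most in the gas phase, where nothing else screens the separating charges. Against this, it judged C8 a poor electrophile, with the electron-rich ring and its methoxy donors and methyl group pushing density into the carbonyl. It reasoned too that a contact between H6 and O3 probably existed at the start, and it counted that attraction against the barrier. It expected a moderate barrier and an ion pair above the start, with the close contact, the hydrogen bond and the new carbon-hydrogen bond offsetting much of the cost of separating charge. It reasoned that an uphill step implied a somewhat late saddle point, with Mn7-H7 stretched and C8-H7 still well short of its final length.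

Now turn to what the calculation found. No bond lengths are given for the start and the end, as too few were checked. Where does H7 stand on its way across? Mn7-H7 is 1.74 Å at the saddle, and at the saddle point C8-H7 measures 1.60 Å. On Mn7-H7 at the saddle point the forecaster said 1.72 Å, which is 0.02 Å too short. For C8-H7 at the transition state the forecast stood at 1.50 Å, 0.10 Å too short. The angle Mn7-H7-C8 measures 147° in the transition state. What happens around O3? At the saddle point O3···H6 is 1.76 Å, and N6-H6 is 1.03 Å at the transition state. O3-C8 is 1.25 Å at the saddle point. Mn7-N6 is 2.13 Å in the transition state, and at the transition state Mn7-P1 measures 2.31 Å. At the transition state Mn7-P2 measures 2.29 Å.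

OrbMol v2 imitates ωB97M-V/def2-TZVPD, and a small network taught at this level on like steps corrected its electronic energies. What does the step cost you? The zero is the starting form, with gas-phase electronic energy. The step takes a climb of 9.1 kcal/mol to the saddle point. Only one starting arrangement and conformer of the partners was followed. The guess of 14.0 kcal/mol for the barrier lay 4.9 kcal/mol too high. Counted from the start, the final form is 6.2 kcal/mol higher. The guess for the end minus the start, 7.0 kcal/mol, ended up 0.8 kcal/mol too high. The final form then has a barrier that comes to 2.9 kcal/mol for the way back. In one direction, forward or back, the barrier is near the method's error. Zero-point energy is left out of the electronic energies, and a hydrogen moves in this step.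

And what does the final form look like? At the end H7 still bridges to Mn7, though the drawing shows no bond. H6 stays on N6, and at the end it holds O3 in an ion pair, and its own move was not followed.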